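Read the two reactions as drawn. The alkene is the same in both, `C[C:6](C)=[CH2:8]`: C6 carries two methyl groups and C8 is the plain methylene end. The other reactant is a formyl hydrazine, `N[N:7](O)[CH:2]=O` in the hydroxy member and `N[NH:7][CH:2]=O` in the hydrogen member. N7 is bonded to the formyl carbon C2, to an amino group, and to the one group that varies, a hydroxy group or a hydrogen. That group sits directly on an atom that takes part in two of the changing bonds.

Comparing reactants and product, `C[C:6](C)=[CH2:8].N[N:7](O)[CH:2]=O>>C[C:6](C)([CH:2]=O)[CH2:8][N:7](N)O`, C6-C2 forms, C8-N7 forms, and N7-C2 breaks, while C6-C8 drops to a single bond. The four reacting atoms make a four-membered ring at the transition state.

From the structures alone, the forecaster reasoned that the lone pair on N7 of the hydrogen member would be spread into the formyl carbonyl. It reasoned that this would make N7-C2 strong and N7 a poor partner for C8. For the hydroxy member, the forecaster argued that two electronegative neighbours would disturb this sharing and leave N7-C2 weaker in the reactant. It thought the oxygen lone pairs next door would sharpen the reactivity of N7 toward C8, and that extra stabilisation of the product should be partly felt at the transition state. The forecaster judged that the extra group near the methyl groups would count against this only slightly. The forecaster expected the hydroxy member to have the lower barrier, by a small margin.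

A word on conventions: energies are given in electronic energy at B3LYP-D3/TZVP in the gas phase, unless something else is named, and a barrier is counted from the separate reactants, each as the data set optimised it on its own. The energies are the RGD1 data set's own, at B3LYP-D3/TZVP; the set assigned each saddle point to its reaction with a trained classifier and reports no path followed from any of them at a DFT level; bond orders and charges are ours, at B3LYP-D3(BJ)/def2-SVP on the data set's geometries. On which member comes out below: the blind forecast that the hydroxy member would have the lower barrier holds: the barrier in electronic energy at B3LYP-D3/TZVP in the gas phase (above the separate reactants, each as the data set optimised it on its own) for the hydroxy member, 43.9 kcal/mol, is lower than that for the hydrogen member, 55.8 kcal/mol. As for the size of the difference, the blind forecast of 3.0 kcal/mol for the gap by which the hydroxy member would lie below the other, both barriers taken in electronic energy at B3LYP-D3/TZVP in the gas phase (above the separate reactants, each as the data set optimised it on its own), came out 8.9 kcal/mol too small. Stated directly, the barrier in electronic energy at B3LYP-D3/TZVP in the gas phase (above the separate reactants, each as the data set optimised it on its own) of the hydroxy member lies 11.9 kcal/mol below that of the hydrogen member.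

Now the two transition states. For what follows, bond orders are Wiberg bond orders in the IAO basis and charges are IAO charges, at B3LYP-D3(BJ)/def2-SVP on the data set's geometries. The varied group sits on N7. The bonds to ask about are C8-N7 and N7-C2. In the calculation, C8-N7 and N7-C2 are about equally far along at the transition state of the hydroxy member. For the pair as a whole, the transition state is central in both members. Many descriptors do not separate them: the two members are about the same in the mean share of their change in bond order that the three forming and breaking bonds have made, the charge on C2, the charge on C6 and the synchronicity, all at the transition state.

The charge on N7 is another matter: the charge on N7 at the transition state of the hydroxy member, 0.06 e, is more positive than that at the transition state of the hydrogen member, -0.23 e. Its new neighbour C8 carries -0.13 e on C8 at the transition state of the hydroxy member and -0.11 e on C8 at the transition state of the hydrogen member.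

Finally the product side of the step: the reaction energy in electronic energy at B3LYP-D3/TZVP in the gas phase (between the molecules of the two sides, each as the data set optimised it on its own) for the hydroxy member, -12.1 kcal/mol, is lower than that for the hydrogen member, 1.0 kcal/mol.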